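`Br[c:6]1[cH:8][cH:9]o[cH:2]1.CCC(=O)/[CH:1]=[CH:7]\C`

C9-C1 and C2-C7 are the two bonds to be made in `Br[c:6]1[cH:8][cH:9]o[cH:2]1.CCC(=O)/[CH:1]=[CH:7]\C>>CCC(=O)[C@H:1]1[C@H:9]2O[C@H:2]([C:6](Br)=[CH:8]2)[C@H:7]1C`. In the drawing, C1-C7 drops to a single bond, C9-C8 drops to a single bond, C6-C2 drops to a single bond and C8-C6 rises to a double bond. The bromine stays on C6, the propanoyl group stays on C1 and the methyl group stays on C7, while the ring oxygen ends up bridging C9 and C2.

As drawn, from left to right, this step is a Diels-Alder reaction.

At the saddle point the reacting atoms form a ring of six atoms, exo with propanoyl as the reference group, and s-cis at the carbonyl group on C1.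

How high is the climb to that saddle point? And is that height one number, or does it hang on where the count starts, on the method and on the medium? These questions are best taken one at a time.

The setting, unless another is named: electronic energy, ωB97M-V/def2-TZVP//B3LYP-D3(BJ)/def2-SVP, the gas phase, with a barrier measured from the separated molecules. The calculation arrives at a barrier of 19.4 kcal/mol at ωB97M-V/def2-TZVP//B3LYP-D3(BJ)/def2-SVP in the gas phase, in electronic energy, above the separated molecules.

Where does the count start? The separated molecules are one zero. The two partners also form a complex, and that minimum at the reactant end of the path is a zero of its own. That same saddle point carries a barrier of 25.2 kcal/mol at ωB97M-V/def2-TZVP//B3LYP-D3(BJ)/def2-SVP in the gas phase, in electronic energy, above the complex of the two partners.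

How far apart do the two zeros lie with the method that produced the geometries? Counted from the complex of the two partners the barrier in electronic energy at B3LYP-D3(BJ)/def2-SVP in the gas phase is 7.6 kcal/mol higher than counted from the separated molecules. Keep basis-set superposition in mind: with a double-zeta basis, partners that sit close use each other's basis functions, so the complex and the saddle point both come out a few kcal/mol too low relative to the separated molecules.

Does the number stay put when the energy is recomputed on fixed structures? Level after level on the same structures (the saddle point and the minima on both sides, from B3LYP-D3(BJ)/def2-SVP), the barrier in electronic energy above the separated molecules in the gas phase reads 16.1 kcal/mol at B3LYP-D3(BJ)/def2-SVP, 15.3 kcal/mol at B3LYP-D3(BJ)/6-31G(d), 19.5 kcal/mol at M06-2X/def2-TZVP, 12.7 kcal/mol at PBE0-D3(BJ)/def2-SVP and 19.4 kcal/mol at ωB97M-V/def2-TZVP. Each value can be set against the first in that row. Going from B3LYP-D3(BJ)/def2-SVP to B3LYP-D3(BJ)/6-31G(d)//B3LYP-D3(BJ)/def2-SVP, in electronic energy in the gas phase, moves the barrier, counted from the separated molecules, by 0.8 kcal/mol: the two values count as about the same. Next, going from B3LYP-D3(BJ)/def2-SVP to M06-2X/def2-TZVP//B3LYP-D3(BJ)/def2-SVP, in electronic energy in the gas phase, raises the barrier, counted from the separated molecules, by 3.4 kcal/mol. In the same way, going from B3LYP-D3(BJ)/def2-SVP to PBE0-D3(BJ)/def2-SVP//B3LYP-D3(BJ)/def2-SVP, in electronic energy in the gas phase, lowers the barrier, counted from the separated molecules, by 3.4 kcal/mol.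

What does a continuum medium change? Four models give an answer, two for each of two media. The barrier, counted from the separated molecules, moves by 0.6 kcal/mol on the way from the gas phase into a conductor-like polarizable continuum model of acetonitrile, at B3LYP-D3(BJ)/def2-SVP, in electronic energy: the two values count as about the same, and the barrier, counted from the separated molecules, moves by 0.5 kcal/mol on the way from the gas phase into the SMD (solvation model based on density) continuum model of acetonitrile, at B3LYP-D3(BJ)/def2-SVP, in electronic energy: the two values count as about the same. For the other medium, the barrier, counted from the separated molecules, moves by 0.3 kcal/mol on the way from the gas phase into a conductor-like polarizable continuum model of toluene, at B3LYP-D3(BJ)/def2-SVP, in electronic energy: the two values count as about the same, and the barrier, counted from the separated molecules, moves by 0.3 kcal/mol on the way from the gas phase into the SMD (solvation model based on density) continuum model of toluene, at B3LYP-D3(BJ)/def2-SVP, in electronic energy: the two values count as about the same.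

Where does the step lead? It ends in the bridged ring system `CCC(=O)[C@@H]1[C@H](C)[C@@H]2O[C@H]1C=C2Br`. The step has a -1.4 kcal/mol reaction energy at B3LYP-D3(BJ)/def2-SVP in the gas phase, in electronic energy, between the minima at the two ends of the path. It also has a -8.9 kcal/mol reaction energy at ωB97M-V/def2-TZVP//B3LYP-D3(BJ)/def2-SVP in the gas phase, in electronic energy, between the minima at the two ends of the path.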